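`C[Si](C)(C)C[C:9](=O)[O:6]/[CH:4]=[CH:3]\[CH:5]=[N:7]\C>>C[Si](C)(C)C[C:9](=O)[N:7](C)/[CH:5]=[CH:3]\[CH:4]=[O:6]`

`COC[C:9](=O)[O:6]/[CH:4]=[CH:3]\[CH:5]=[N:7]\C>>COC[C:9](=O)[N:7](C)/[CH:5]=[CH:3]\[CH:4]=[O:6]`

The two reactions drawn here belong to one class: read from left to right, each is a 1,5-shift of an acyl group from oxygen to nitrogen.

One thing differs between the two structures: the group on C9. In the (trimethylsilyl)methyl member, C9 carries a methylene bonded to silicon, and that silicon holds three methyl groups. In the methoxymethyl member, C9 carries a methylene bonded to the oxygen of a methoxy group. Each reactant is an ester: C9 is the carbonyl carbon, and its single-bonded oxygen, O6, starts an open chain running O6, C4, C3, C5, N7. C3-C4 and N7-C5 are drawn double, and N7 carries a methyl group, giving an enol ester at one end of the chain and an imine at the other. In both reactions N7-C9 forms and O6-C9 breaks, which passes the acyl group from O6 to N7. The varied group sits directly on C9, the atom shared by those two bonds, and none of its own bonds changes as drawn. Along the chain, N7-C5 drops to a single bond, C5-C3 rises to a double bond, C3-C4 drops to a single bond and C4-O6 rises to a double bond. Each product is an amide: N7 holds C9, its methyl group and C5, and the chain ends at C4 as an aldehyde with O6 as its carbonyl oxygen.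

Each structure is the one optimised at B3LYP-D3(BJ)/def2-SVP, whatever the level of its energy; a barrier means, for both members, the height above the reactant at its lowest located minimum; the barriers are given in electronic energy, in the gas phase; no lower barrier is named where the two lie within 1.0 kcal/mol.

The (trimethylsilyl)methyl member comes to a barrier of 13.7 kcal/mol at B3LYP-D3(BJ)/def2-SVP, the methoxymethyl member to one of 8.6 kcal/mol: the two lie 5.1 kcal/mol apart, and the methoxymethyl member has the lower barrier.

The (trimethylsilyl)methyl member's barrier stands at 16.7 kcal/mol and the methoxymethyl member's at 12.3 kcal/mol at ωB97M-V/def2-TZVP: the methoxymethyl member has the lower barrier, by 4.4 kcal/mol.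

From B3LYP-D3(BJ)/def2-SVP to ωB97M-V/def2-TZVP the (trimethylsilyl)methyl member's barrier moves by +3.0 kcal/mol and the methoxymethyl member's by +3.7 kcal/mol: the gap (the methoxymethyl member's barrier less the (trimethylsilyl)methyl member's) goes from -5.1 kcal/mol to -4.4 kcal/mol and so moves by 0.7 kcal/mol.

With 171 pairs of 150 reactions of this class counted, a barrier's move has a median size of 2.8 kcal/mol, a gap's move one of 0.5 kcal/mol, and eight of ten gaps move by no more than 1.2 kcal/mol; 104 of the pairs have a gap that is called at B3LYP-D3(BJ)/def2-SVP: at ωB97M-V/def2-TZVP the order is kept in 94 of these, turned round in none and too close to call in 10; the count takes in this pair too.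

If a further pair of this class is in question, take the gap at B3LYP-D3(BJ)/def2-SVP as the estimate of the gap at ωB97M-V/def2-TZVP, usually to within 1.2 kcal/mol; the barriers themselves move at least twice as far: 2.8 kcal/mol in the median against 0.5 kcal/mol; these numbers leave aside how near either level comes to the truth.

With 0.7 kcal/mol, the move of this pair's gap lies within the allowance of 1.2 kcal/mol; the pair's order holds: the methoxymethyl member has the lower barrier at B3LYP-D3(BJ)/def2-SVP and at ωB97M-V/def2-TZVP.

How often such an estimate holds was counted on some computed cases of the class; for further cases it may hold less often.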